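In the reaction `c1c2c(cc3c1OC(C)([C@H](C3)O)C)[C@H]1[C@@H](CO2)c2c([c:3]c(OC[CH:2]=[CH2:5])cc2)O1>>O1C[C@H]2c3ccc4[c:3]([C@@H:2]([CH2:5])CO4)c3O[C@H]2c2c1cc1OC(C)(C)[C@H](Cc1c2)O`, C3 is a ring carbon that carries no hydrogen, and each of its two ring neighbours carries an oxygen. One of those oxygens bears the allyl group, with a methylene between the oxygen and the alkene. C2 is the inner alkene carbon and C5 the terminal one.

Which bonds change? C2-C3 forms and closes a ring, and C5-C2 drops to a single bond. The drawing shows a closure of a five-membered ring by an aryl radical at an allyl group.

What should the structures allow? The forecaster reasoned that a radical with its unpaired electron in an in-plane orbital should be very reactive. It argued that gaining a strong carbon-carbon sigma bond for an alkene pi bond should release much energy, so the transition state should come early. The main cost was expected in the short tether, which would have to turn the vinyl group toward the radical orbital. The forecaster concluded that the closure should be very fast. An early transition state should also leave the forming C2-C3 bond long.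

How long are the two bonds at the transition state? The computed structure shows C2-C3 at 2.34 Å at the saddle point, beside C5-C2 measuring 1.34 Å at the saddle. The forecast of 2.30 Å for C2-C3 is 0.04 Å shorter than the calculated value. For comparison, the calculation returns C5-C2 of length 1.32 Å in the path's first minimum and C5-C2 measuring 1.48 Å at the path's end. The other bond shows a C2-C3 separation of 1.52 Å at the path's end.

How high does the barrier lie? For this question, energies are gas-phase electronic energy, measured from the minimum at the start of the path. OrbMol v2 (a neural network potential) provided both geometries and energies. The computation finds a 2.0 kcal/mol barrier. The blind guess of 5.5 kcal/mol for the barrier lies 3.5 kcal/mol over the calculated value. The barrier is that of a single initial conformer.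

Where does the step come out? Its balance is a -35.5 kcal/mol reaction energy, between the minima at either end. The potential stands in for ωB97M-V/def2-TZVPD.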